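What sits on the reacting atoms as drawn? The reaction reads `c1c(ccnc1)/[CH:6]=[CH:4]/C(=O)c1ccco1.[CH:9]1C[CH:2]=[CH:1][CH:5]=1.S=C(Nc1cc(cc(C(F)(F)F)c1)C(F)(F)F)NC1CCCCC1>>c1ccoc1C(=O)[C@@H:4]1[C@@H:9]2[CH:5]=[CH:1][C@@H:2](C2)[C@H:6]1c1ccncc1.C1CCC(NC(=S)Nc2cc(C(F)(F)F)cc(c2)C(F)(F)F)CC1`. This is a Diels-Alder reaction of an unsaturated carbonyl compound with a thiourea beside it. In the substrate, C4 carries the carbonyl carbon of the furyl ketone and C6 carries the pyridine ring. In the cyclopentadiene, C1-C5 joins the double bonds C2-C1 and C5-C9, and a methylene group bridges C2 and C9. The aryl cyclohexyl thiourea stands unchanged on both sides of the arrow.

Which bonds have to change? C6-C2 forms and C4-C9 forms. C4-C6, C2-C1 and C5-C9 each drop to a single bond, and C1-C5 becomes a double bond.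

What should the groups on the alkene do to those new bonds? The forecaster saw the drawings, the bonds that change, the method and the questions, and no number. The forecaster reasoned that the ketone would be the stronger acceptor once the two thiourea protons bound its oxygen. It expected the largest coefficient of the lowest empty orbital on C6. That should make C6-C2 the shorter forming bond at the transition state and C4-C9 the longer one. The forecaster reasoned that the electron-poor pyridine ring would polarise the alkene toward C4 and moderate the gap. It expected a clear difference between the two forming bonds and no extreme one.

What should the climb cost? Cyclopentadiene should react easily with an activated enone. The forecaster argued that this alkene would lose part of its conjugation on both sides at the transition state. The thiourea should also ease the climb by binding the ketone. The forecaster judged the barrier by weighing these points against one another. The energies and coordinates were obtained with a neural network potential named OrbMol v2. The potential imitates ωB97M-V with def2-TZVPD. Energies and geometries both include a correction from a small network taught on similar steps at the potential's target DFT level.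

How long are the forming bonds at the transition state? The computed structure shows lengths of 2.05 Å for C6-C2 and 2.42 Å for C4-C9 in the transition structure. The guess of 2.10 Å for C6-C2 turned out 0.05 Å too long. The forecast of 2.45 Å for C4-C9 came out 0.03 Å too long.

What can the bond orders add to those lengths? Wiberg bond orders stem from GFN2-xTB. The two new bonds appear as C6-C2 with a bond order of 0.40 in the transition state and C4-C9 with a bond order of 0.20. The alkene bond of the substrate shows C4-C6 with a bond order of 1.39. The diene carbons give C2-C1 with a bond order of 1.41, C1-C5 with a bond order of 1.39 and C5-C9 with a bond order of 1.51.

What do the new bonds look like in the product? The minimum on that side has C6-C2 measuring 1.57 Å at the product end and C4-C9 measuring 1.57 Å at the end of the path.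

How high is the climb, and what kind of number answers that? The scale is gas-phase electronic energy, from the reactant-side minimum; in that minimum the molecules lie together as one complex. The step has a 16.4 kcal/mol barrier. The blind forecast of 15.0 kcal/mol for the barrier turned out 1.4 kcal/mol too low. One conformer and arrangement of the partners was followed, and a lower one is not ruled out.

What is the balance of the whole step? The calculation assigns it a reaction energy that comes to -21.6 kcal/mol, between the two end minima, where the products stay together as one complex. Not drawn is a hydrogen bond at all three points, from a hydrogen on nitrogen of the aryl cyclohexyl thiourea to a carbonyl oxygen. The carbonyl group on the alkene lies under the diene (endo), and the other approach is not told here.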